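`CC(C)C[N+:1]([BH-:9](C)C)=[CH2:2]`

A: One group is changed and nothing else: on N1, the isobutyl group of `C=[N+](CC(C)C)[BH-](C)C` gives way to the 3-chlorophenyl group of `C=[N+]([BH-](C)C)c1cccc(Cl)c1`.

B: What is the step itself, and where does that group stand relative to the atoms that react?

A: The isobutyl member is drawn as `CC(C)C[N+:1]([BH-:9](C)C)=[CH2:2]>>CC(C)C[N:1]([B:9](C)C)[CH3:2]`, and the 3-chlorophenyl member as `C[BH-:9](C)[N+:1](c1cccc(Cl)c1)=[CH2:2]>>C[B:9](C)[N:1](c1cccc(Cl)c1)[CH3:2]`. H9 leaves B9 and lands on C2: H9-C2 forms and B9-H9 breaks. C2-N1 drops to a single bond. The changed group stands on N1, and N1 is bonded to both B9 and C2. That places the group next to both atoms that exchange H9, on neither of them.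

B: Then the questions are open. What does the swap do to the barrier? At the transition state, how far has each of the two bonds come? What happens on the atoms flanking N1? And where does the step end?

A: Take the barrier. Energies are given in electronic energy at ωB97M-V/def2-TZVP//B3LYP-D3(BJ)/def2-SVP in the gas phase and a barrier is counted from the reactant at its lowest located minimum, unless something else is named. In the calculation, going from the 3-chlorophenyl member to the isobutyl member raises the barrier in electronic energy above the reactant at its lowest located minimum at ωB97M-V/def2-TZVP//B3LYP-D3(BJ)/def2-SVP in the gas phase by 2.4 kcal/mol, from 24.9 kcal/mol to 27.3 kcal/mol.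

B: Now each transition state. N1 carries the change, and C2 and B9 are its neighbours. How far has H9-C2 come on the carbon side in each member, and how far has B9-H9 come on the boron side?

A: A word on the measures: the bond orders are of Wiberg's kind, in the IAO basis and the charges are IAO charges, at B3LYP-D3(BJ)/def2-SVP. Along the path, the transition state is early in both members. Here the two bonds get one answer: the two members are about the same in the share of its change in bond order that H9-C2 has made, the share of its change in bond order that B9-H9 has made, the charge on H9 and the charge on C2, all at the transition state.

B: That leaves B9, the atom that gives up H9. What charge does it carry in each member at the transition state?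

A: The charge on B9 at the transition state of the 3-chlorophenyl member, 0.10 e, is more positive than that at the transition state of the isobutyl member, 0.07 e.

B: The products are `C[B:9](C)[N:1]([CH3:2])CC(C)C` and `C[B:9](C)[N:1]([CH3:2])c1cccc(Cl)c1`, each with a methyl group on N1 beside the changed group and B9. What separates the two steps in energy?

A: Across the whole step, the reaction energy in electronic energy between the reactant and the product, each at its lowest located minimum at ωB97M-V/def2-TZVP//B3LYP-D3(BJ)/def2-SVP in the gas phase for the isobutyl member, -35.1 kcal/mol, is higher than that for the 3-chlorophenyl member, -38.5 kcal/mol.

B: And the barriers at the level of the optimised geometries?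

A: There, the barrier in electronic energy above the reactant at its lowest located minimum at B3LYP-D3(BJ)/def2-SVP in the gas phase for the 3-chlorophenyl member, 24.6 kcal/mol, is lower than that for the isobutyl member, 28.0 kcal/mol.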